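`[CH:5]#[N+:3][NH-:6].N#CC/[N:1]=[CH:2]/c1ccccc1`

The ring of reacting atoms at the saddle point has five members, C5, N3, N6, C2 and N1, and the reaction that brings them into it is `[CH:5]#[N+:3][NH-:6].N#CC/[N:1]=[CH:2]/c1ccccc1>>N#CC[N:1]1[CH:5]=[N:3][NH:6][C@H:2]1c1ccccc1`. The step drawn here, read from left to right, is a 1,3-dipolar cycloaddition of a nitrile imine to an imine.

Take the left-hand partner, `[CH:5]#[N+:3][NH-:6]`. It is a chain of three heavy atoms: carbon, nitrogen, nitrogen. C5 carries one hydrogen and is joined to N3 by a triple bond. N3 bears the formal plus charge. N6, joined to N3 by a single bond, bears the formal minus charge and one hydrogen. Those two hydrogens are all this partner carries, so neither of its ends has a substituent.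

The other partner, `N#CC/[N:1]=[CH:2]/c1ccccc1`, is the imine, with its double bond between N1 and C2. C2 carries one hydrogen and a phenyl group attached directly. N1 carries a methylene group, and that methylene carries a cyano group, so the cyano group stands one carbon away from N1.

Now the bonds. Two new bonds form between the partners: C5-N1 joins the carbon end of the nitrile imine to the imine nitrogen, and N6-C2 joins its nitrogen end to the imine carbon. As drawn, nothing breaks outright. C5-N3 goes from the triple bond of the reactant to the double bond of the product, and N1-C2 drops to a single bond. The formal charges on N3 and N6 are gone, and the product is drawn neutral.

That product, `N#CC[N:1]1[CH:5]=[N:3][NH:6][C@H:2]1c1ccccc1`, is a five-membered ring of two carbons and three nitrogens. Walk round it: N1 is bonded to C5, C5 has a double bond to N3, N3 has a single bond to N6, N6 is bonded to C2, and C2 closes back onto N1. C5 and N6 each keep their hydrogen. C2 is now a stereocentre, bearing hydrogen, the phenyl group, N1 and N6, and it is drawn as one hand. N1 keeps its methylene group with the cyano group on it. The cyano group and the phenyl group are drawn the same on both sides of the arrow.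

Counted from the complex of the two partners, the energies are electronic, at B3LYP-D3(BJ)/def2-SVP in the gas phase; how far a bond has come is measured by the share made of its change in Wiberg bond order from end to end of the path. The step has a barrier of 12.2 kcal/mol and a reaction energy of -45.5 kcal/mol. At the saddle point C5-N1 measures 2.04 Å (bond order 0.34) and N6-C2 measures 2.49 Å (bond order 0.17). There the two forming bonds have come 24% of their way on the mean; in its class, 39 steps computed alike, the median is 21% and eight of ten lie between 19% and 24%: this step lies at the upper edge of that span, within a point of its end. These steps split at their median reaction energy, -52.4 kcal/mol: the more downhill half has its saddle points at a median of 20%, the other half at 22%: 2 points apart, the more downhill half the less far along, but step by step the tie is weak (a correlation of +0.39 between reaction energy and progress; under +0.50): in this class the two halves do not part clearly; this step is of the less downhill half. Beside two other classes computed alike, from the most downhill on, each with its median reaction energy and the median of how far the bonds have come at its saddle points: this step's class, 39 steps: -52.4 kcal/mol, 21%; a 1,3-dipolar cycloaddition of a nitrile sulfide to a carbonyl group, 56 steps: -23.5 kcal/mol, 32%; a [2+2] cycloreversion of a beta-lactone to a ketene and a carbonyl compound, 167 steps: +25.3 kcal/mol, 62%. Within 3 points of the median of this step's class: there lie eight of ten or more of its steps, and so much a next step of the class has to allow for. At the more reliable ωB97M-V/def2-TZVP the median reaction energy for the 1,3-dipolar cycloaddition of a nitrile sulfide to a carbonyl group would be about -36 kcal/mol in place of -23.5 kcal/mol.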